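`C/[C:8](N)=[C:6](/N)[N+:1]#[C:7][O-]`

The ring that forms has four members: N1, C7, C8 and C6. In the starting material three of its sides are already there. Written out with labels, the reactant is `C/[C:8](N)=[C:6](/N)[N+:1]#[C:7][O-]`. C8 carries a methyl group and an amino group and is joined by a double bond to C6. C6 carries a second amino group and is bonded to N1. N1 bears a formal positive charge and is drawn with a triple bond to C7, and C7 holds an oxygen with a formal negative charge. The fourth side of the ring is missing: C8 and C7 are the two ends of a chain of four atoms.

The product is `C[C:8]1(N)[C:7](=O)[N:1]=[C:6]1N`. Here C8-C7 forms, and that closes the four-membered ring. C8 now has four single bonds: to the methyl group, to the amino group, to C7 and to C6. As drawn, C6-C8 drops to a single bond and C6-N1 rises to a double bond. C7 has become a carbonyl carbon, and its link to N1 is drawn single in the ring. So there is one new bond, and three bonds around the ring shift their order to make room for it.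

For someone who wants to make this small ring, a few plain questions come up. Where along the way does the top of the hill lie? How long is C8-C7 there? How high is the top? Do the four changes go through in a single sweep? And where does the energy stand once the ring is all but closed?

Two conventions are needed to follow the path. For the bonds, by bond order is meant the Wiberg bond order in the IAO basis, by charge the IAO charge. For the energies, unless something else is named, an energy here is an electronic energy at B3LYP-D3(BJ)/def2-SVP in the gas phase, and a barrier is counted from the minimum at the reactant end of the path.

Start with the sequence of events around the ring: the calculation finds that along the path the bonds change in one stage.

Now look at the two chain ends, C8 and C7, near the top of the hill. The calculation gives that at 26% of the stretch of the path in which the bonds change the electronic energy at B3LYP-D3(BJ)/def2-SVP in the gas phase is 33.9 kcal/mol above the minimum at the reactant end of the path, with C8-C7 at 2.13 Å (bond order 0.33). As for the saddle point itself, the transition state lies at 27% of the stretch of the path in which the bonds change. In terms of the bonds, judged by how far the bond changes have come, the transition state is early.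

That settles the height. The calculation gives for the ring closure a 33.9 kcal/mol barrier in electronic energy above the minimum at the reactant end of the path at B3LYP-D3(BJ)/def2-SVP in the gas phase. On the same geometries, the second method yields a 30.4 kcal/mol barrier in electronic energy above the minimum at the reactant end of the path at ωB97M-V/def2-TZVP//B3LYP-D3(BJ)/def2-SVP in the gas phase.

How far along does the new bond reach the midpoint of its change? According to the calculation, C8-C7 is half changed at 36% of the stretch of the path in which the bonds change.

What remains is the product end of the path. The thing to look at there is again the fourth side of the ring, its length and its bond order, and the energy that goes with them. Close to the end, the calculation finds that at 95% of the stretch of the path in which the bonds change the electronic energy at B3LYP-D3(BJ)/def2-SVP in the gas phase is 18.3 kcal/mol above the minimum at the reactant end of the path, with C8-C7 at 1.64 Å (bond order 0.81).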